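Start with the bonds, as with any mechanism sketched at the bench: `[RhH2+:4]<-1(<-[OH]C)(<-[P:2](C)(C)C)(<-[CH2:1]=[CH:3]1CCN(C1NCCN=1)c1c(cccc1Br)Br)<-[P:6](C)(C)C>>[RhH+:4](<-[OH]C)(<-[P:6](C)(C)C)([C@H:3](CCN(c1c(Br)cccc1Br)C1=NCCN1)[CH3:1])<-[P:2](C)(C)C`. C1-H4 forms while Rh4-H4 and Rh4-C1 turn into an agostic contact. The step is a hydride shift from a cationic rhodium dihydride to the end carbon of a bound alkene. An arrow in the drawing shows a ligand atom that lends electrons to the metal, and arrows from neighbouring carbons stand for one side-on hold. Behind both energies and geometries stands OrbMol v2, a neural network potential.

Read the starting complex from the metal outward. At the start Rh4 carries two trimethylphosphine ligands and methanol. Rh4 also carries a second hydrogen, which stays in place through the step, and it holds the alkene through C1 and C3. From C3, a chain of two methylene groups runs to a nitrogen. That nitrogen carries a phenyl ring with a bromine on each carbon flanking the attachment point, and also a five-membered ring with two nitrogens. In the end complex, C1 is a methyl carbon and C3 is an alkyl carbon on Rh4. H4 and C1 are the atoms to watch.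

The drawing leaves some questions open. What charge does the whole complex carry? The whole is a singly charged cation, treated without a counterion. Must the alkene turn before H4 can move? The alkene starts lined up with the bond from Rh4 to H4, so no turn is in the barrier. Does the new methyl group leave the metal altogether? At the end H4 and C1 are held by Rh4 in an agostic contact that is not drawn.

Now for the shape at the three points. Rh4-H4 is 1.57 Å before the step, 1.61 Å at the saddle point and 1.87 Å after the step. Rh4-C1 is 2.25 Å before the step, 2.24 Å in the transition structure and 2.33 Å after the step. C1-H4 is 1.18 Å after the step. The saddle-point length of C1-H4 is left out, as the method fixes it less well. At the transition state C3-C1 comes to 1.42 Å; it is 1.38 Å before the step and 1.50 Å after the step. At the saddle point Rh4-C3 is 2.14 Å, after the step 2.05 Å. Rh4-P6 reads 2.34 Å at the saddle point, against 2.39 Å before the step and 2.24 Å after the step. Rh4-P2 moves from 2.28 Å through 2.32 Å in the transition structure to 2.38 Å.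

Then the energies. OrbMol v2 aims to copy ωB97M-V/def2-TZVPD, and a small network trained at that level on similar steps corrected its electronic energies. Zero-point energy is not part of the electronic energies, while a hydrogen moves in this step. Gas-phase electronic energy is meant, counted from the starting form. The path crosses a saddle point 2.5 kcal/mol above the start. The path began from a single initial conformer. The end lies 3.8 kcal/mol below the start. From there, the path faces a return barrier of 6.3 kcal/mol. In one direction, forward or back, the barrier lies near the method's error. Forms with the ligands rearranged were not computed. This is a single step of the cycle, from a complex treated as formed.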